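The bonds to be made and broken in `[H]/N=[C:8](/C)[NH2:2].C=[C:3](C)[C:6](C)=O>>C[C:6](=O)[NH2:2].[H]/N=[C:8](/C)[C:3](=C)C` are these: C3-C8 and C6-N2 form, C6-C3 and C8-N2 break. What is called its class here: steps of two public data sets, computed anew, whose bonds form, break and change in order between the same elements and in the same pattern as this one's. The amidine `[H]/N=[C:8](/C)[NH2:2]` is built around C8, which carries a methyl group, a doubly bonded imine nitrogen with one hydrogen, and the amino nitrogen N2 with two hydrogens. The enone `C=[C:3](C)[C:6](C)=O` is a ketone whose carbonyl carbon C6 carries the carbonyl oxygen, a methyl group and the alkene carbon C3. C3 carries, besides C6, a methyl group and a terminal methylene group joined to it by a double bond, and it bears no hydrogen. Neither molecule holds a ring, and no atom carries a formal charge as drawn. The two bonds that break are single bonds: C8-N2 joins the amidine carbon to its amino nitrogen, and C6-C3 joins the carbonyl carbon to the alkene carbon. The step is an exchange of partners between the two molecules: N2 passes from C8 to C6, and C3 passes from C6 to C8. At the saddle point the reacting atoms C3, C6, C8 and N2 form a ring of four atoms. No bond to hydrogen changes, and the carbon-oxygen double bond at C6, the carbon-carbon double bond at C3 and the carbon-nitrogen double bond at C8 stand on both sides of the arrow. The products are `C[C:6]([NH2:2])=O`, an amide in which C6 now bears N2, and `[H]/N=[C:8](/C)[C:3](=C)C`, an imine in which C8 now bears C3; its imine and alkene double bonds stand on neighbouring carbons. Both barriers are electronic energies in the gas phase, counted from the separated molecules, on geometries from B3LYP-D3(BJ)/def2-SVP. Between B3LYP/def2-SVP and B3LYP-D3(BJ)/def2-SVP this step's barrier moves by -9.8 kcal/mol: from 82.8 kcal/mol to 73.0 kcal/mol. Of its class 34 steps are computed alike: for them that move has a median of -8.1 kcal/mol, and eight of ten lie between -9.6 kcal/mol and -6.8 kcal/mol: this step lies under the lower end of that span. The barrier at B3LYP/def2-SVP with the class's median added came within 1.5 kcal/mol of the barrier at B3LYP-D3(BJ)/def2-SVP in eight of ten or more of these steps: allow for as much on a next step of the class. This step's own sum, 74.7 kcal/mol, misses its barrier at B3LYP-D3(BJ)/def2-SVP by 1.7 kcal/mol: more than the allowance; taken as it is, the barrier at B3LYP/def2-SVP misses that at B3LYP-D3(BJ)/def2-SVP by 9.8 kcal/mol; this step is itself among the 34 steps counted.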